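How high is the barrier for this step at rhodium? The answer begins with the drawing: `[Rh+2:1]<-1<-2<-3<-4([O:3]C(=[O:5])C)(<-[c]5([c-]4(C)[c]3(C)[c]1([c]52C)C)C)<-[n:2]1c(c2ccccc2c(=O)[nH]1)-c1[cH:6]cccc1C>>[Rh+2:1]<-1<-2<-3<-4<-5([c:6]6c(-c7[n:2]5[nH]c(c5ccccc57)=O)c(C)ccc6)(<-[O:3]=C([OH:5])C)<-[c]5([c]4(C)[c-]3(C)[c]1(C)[c]52C)C`. The energies and coordinates were computed with OrbMol v2, a neural network potential. Arrows in the drawing mark ligand atoms that lend electrons to the metal, and arrows from neighbouring carbons stand together for one side-on hold. The change drawn is a metalation of an aromatic carbon by rhodium, with the proton passed to a bound carboxylate. In the starting complex Rh1 holds pentamethylcyclopentadienyl and acetate. The third ligand is a phthalazinone held through its ring atom N2, and the carbon beside N2 carries an aryl ring. That aryl ring has a methyl group at one position next to the link and C6, still bearing H6, at the other. Acetate sits on Rh1 through O3, and O5 has no bond to the metal. In the drawing Rh1-C6 and H6-O5 form while C6-H6 breaks. The end structure contains a five-membered ring of Rh1, N2, two further carbons and C6, and acetic acid stays on Rh1 through O3.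

How far has C6 come towards the metal at the saddle point? Rh1-C6 runs from 2.76 Å in the reactant form to 2.24 Å at the saddle point and to 2.06 Å in the product form. How far has H6 travelled between its two partners? C6-H6 is 1.09 Å in the reactant form and 1.37 Å at the saddle point, and at the transition state H6-O5 is 1.28 Å, in the product form 0.99 Å. Does H6 pass in line between C6 and O5? The angle C6-H6-O5 measures 168° at the saddle. Does O3 stay on the metal? Rh1-O3 runs from 2.04 Å in the reactant form to 2.10 Å at the transition state and to 2.17 Å in the product form. Has the five-membered ring taken its shape at the transition state? The angle N2-Rh1-C6 is 76° at the saddle point and 77° in the product form. Which angle do O3 and C6 make at the metal? The angle O3-Rh1-C6 measures 100° at the saddle point.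

The energies come next. OrbMol v2 aims to copy ωB97M-V/def2-TZVPD; a small network taught at that level on like steps corrected the electronic energies. The system bears one positive charge, and the counterion was left out. The scale is gas-phase electronic energy, from the first minimum. The step needs a climb of 10.6 kcal/mol to the saddle point. A single initial conformer stands behind the barrier. Electronic energies contain no zero-point energy, and a hydrogen moves in this step. The end minus the start is -0.1 kcal/mol, too little to call one the lower. Opening the carboxylate chelate comes before this step and is not in the barrier. The other steps of the cycle were not computed.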